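`CC(C)(C)[C:5](C)(C)[c:2]1[n:9][o:7][c:6](=O)[o:8]1>>CC(C)(C)[C:5](C)(C)[N:9]=[C:2]=[O:8].O=[C:6]=[O:7]`

`C[C:5](C)(c1ccc(F)cc1)[c:2]1[n:9][o:7][c:6](=O)[o:8]1>>C[C:5](C)(c1ccc(F)cc1)[N:9]=[C:2]=[O:8].O=[C:6]=[O:7]`

One class holds both reactions shown: taken from left to right as drawn, either one is a loss of carbon dioxide from a dioxazolone to an isocyanate (the Lossen type).

The single change between the two structures is the group on C5: the tert-butyl member carries a tert-butyl group there, the 4-fluorophenyl member a 4-fluorophenyl group, with its fluorine at the para position of the benzene ring. On the left-hand side of each reaction stands one molecule, a dioxazolone with a five-membered ring. The ring atoms are C2, N9, O7, C6 and O8, in that order, and C2 is the ring atom that holds C5. On the right-hand side stand two molecules: the isocyanate, with the chain C5, N9, C2, O8, and carbon dioxide, which holds C6 and O7. The bond changes are the same in both members. C5-N9 is the new bond. C5-C2 breaks, N9-O7 breaks and C6-O8 breaks. The ring is gone on the right-hand side. C2-O8 rises to a double bond, and O7-C6 rises to a double bond. The changed group sits on C5, an atom whose bonds change, on both sides of each reaction. It stands two bonds from C2 on the left-hand side and two bonds from N9 on the right-hand side.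

Only the level changes; the reaction energies stay electronic and in the gas phase; a reaction energy is, for both members, the difference between the separate, relaxed molecules of the two sides, left-hand side subtracted from right-hand side; lower means further towards the negative; at 1.0 kcal/mol or less apart, two reaction energies are too close to call; the structures of reactants and products were optimised once, at B3LYP-D3(BJ)/def2-SVP, and both levels use them.

The reaction energies at B3LYP/def2-SVP are -47.1 kcal/mol (the tert-butyl member) and -45.9 kcal/mol (the 4-fluorophenyl member); the tert-butyl member's reaction energy is the lower of the two, by 1.2 kcal/mol.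

At B3LYP-D3(BJ)/def2-SVP the tert-butyl member shows a reaction energy of -42.4 kcal/mol, the 4-fluorophenyl member one of -41.7 kcal/mol: too close to call, the difference being 0.7 kcal/mol.

The difference, the 4-fluorophenyl member's reaction energy less the tert-butyl member's, is itself a reaction energy: that of a formal exchange, the 4-fluorophenyl member's reaction run forwards and the tert-butyl member's run backwards.

The step from B3LYP/def2-SVP to B3LYP-D3(BJ)/def2-SVP changes the reaction energy of the tert-butyl member by +4.7 kcal/mol and that of the 4-fluorophenyl member by +4.2 kcal/mol; the difference was +1.2 kcal/mol and becomes +0.7 kcal/mol: a change of 0.5 kcal/mol.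

For this class the count runs over 269 pairs, which draw on 190 reactions: one reaction energy shifts by 3.5 kcal/mol and a pair's difference by 0.1 kcal/mol (median sizes); in eight pairs out of ten the difference changes by 0.3 kcal/mol at most; a lower member can be named at B3LYP/def2-SVP in 106 pairs: at B3LYP-D3(BJ)/def2-SVP the same member is lower in 96, the other in none, and the call is too close in 10; this pair was itself counted.

In the case of one more pair from this class, carry the difference at B3LYP/def2-SVP over unchanged; eight times out of ten the difference at B3LYP-D3(BJ)/def2-SVP lies within 0.3 kcal/mol of that; the ranking is kept in 96 of 106 ranked pairs; one reaction energy alone shifts by 3.5 kcal/mol in the median, at least double the 0.1 kcal/mol of a difference; whether either level is right in itself, these counts do not say.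

The rule, applied to this pair, misses by 0.5 kcal/mol, outside the 0.3 kcal/mol allowed; at B3LYP/def2-SVP the lower reaction energy belongs to the tert-butyl member; at B3LYP-D3(BJ)/def2-SVP the call is too close.

How often such an estimate holds was counted on some computed cases of the class; for further cases it may hold less often.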